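Which groups sit on the reacting atoms? The reaction as drawn is `CC(C)(C)[C:9](C1OCCO1)=[O+:8][BH3-:5]>>CC(C)(C)[C@@H:9](C1OCCO1)[O:8][BH2:5]`. C9 carries a tert-butyl group and a dioxolane ring. That ring has five atoms, two of them oxygen, and it is joined through the carbon between those two oxygens.

The step drawn here, read from left to right, is a hydride shift from boron to carbon in the Lewis adduct of a borane and a carbonyl compound.

What is each molecule? On the left stands `[BH3-:5][O+:8]=[C:9](C1OCCO1)C(C)(C)C`, a single neutral molecule that holds two formal charges: plus on O8 and minus on B5. Three hydrogens sit on B5, H5 among them, and C9 has a double bond to O8.

On the right stands `[BH2:5][O:8][C@H:9](C1OCCO1)C(C)(C)C`, again a single molecule, now with no formal charges. Two hydrogens sit on B5.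

Which bonds are new, and which are gone? H5-C9 forms, and it is the new bond of the product side. B5-H5 breaks. C9-O8 drops to a single bond.

What does this make of C9? It has three neighbours on the left and four on the right: H5, O8, the central carbon of the tert-butyl group and the ring carbon. Those four are all different, so C9 is a stereocentre in the product, drawn with one definite configuration.

A reaction energy here is the product side's energy less the reactant side's, taken between the reactant and the product, each at its lowest located minimum; in this class one molecule becomes another; geometries, harmonic frequencies and energies are all computed at B3LYP-D3(BJ)/def2-SVP in the gas phase.

The electronic reaction energy of this step, -40.8 kcal/mol, becomes -38.3 kcal/mol with zero-point energy: the correction amounts to +2.5 kcal/mol.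

Every vibration keeps some energy even at absolute zero, its zero-point energy; as many molecules leave as entered, and what changes is how stiff the vibrations are.

Over 14,077 computed steps of every class in which one molecule becomes another (up to 26 non-hydrogen atoms), 0.0 kcal/mol is the median correction, and from -0.9 kcal/mol to +1.8 kcal/mol lie four in five; a step of an unknown class can go by its electronic reaction energy alone, give or take 1.8 kcal/mol.

In this one class 253 steps are counted: median correction +2.6 kcal/mol, four fifths of them between +2.1 kcal/mol and +2.8 kcal/mol; the step told here stands inside that range.

For a further step of the class: add 2.6 kcal/mol to its electronic reaction energy to obtain the one with zero-point energy; margin 0.5 kcal/mol, as far as that range reaches from the median; the margins told here describe the correction's spread, not the reaction energy's accuracy.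

This step by the coarser rule: -40.8 kcal/mol unchanged, against -38.3 kcal/mol from the calculation, a gap of 2.5 kcal/mol, outside that rule's margin of 1.8 kcal/mol.

The class's rule, worked likewise: -40.8 kcal/mol plus 2.6 kcal/mol gives -38.2 kcal/mol, 0.1 kcal/mol from the computed -38.3 kcal/mol, inside the class's margin of 0.5 kcal/mol; here the class's rule comes nearer.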